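`[CH2:3]=[N+:7]=[N-:5].CC(=O)OC[C:4]#[C:2]C`

Five atoms make up the ring in which the bonds change: C3, N7 and N5 in one partner, C4 and C2 in the other. The reaction as drawn is `[CH2:3]=[N+:7]=[N-:5].CC(=O)OC[C:4]#[C:2]C>>CC(=O)OC[C:4]1=[C:2](C)[N:5]=[N:7][CH2:3]1`.

The step drawn here, read from left to right, is a 1,3-dipolar cycloaddition of a diazo compound to an alkyne.

In `[CH2:3]=[N+:7]=[N-:5]`, C3 is a methylene carbon doubly bonded to N7. N7 bears a formal positive charge, and N5, at the other end of the chain of three atoms, bears a formal negative charge. In `C[C:2]#[C:4]COC(C)=O`, C4 and C2 are joined by a triple bond. C2 carries a methyl group, and C4 carries a methylene group that links it to the oxygen of the ester group.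

Read across the arrow, two bonds form: C3-C4 and N5-C2. Each joins one end of the chain of three atoms to one carbon of the triple bond. N7 takes no new bond and stands between C3 and N5 in the new ring. C3-N7 drops to a single bond. C4-C2 is drawn triple on the left and double on the right. The molecule on the right, `CC(=O)OCC1=C(C)N=NC1`, holds a ring of five atoms and carries no formal charges.

In what follows, unless something else is named, barriers are counted from the complex of the two partners and given in electronic energy, in the gas phase, at B3LYP-D3(BJ)/def2-SVP. Likewise, by bond order is meant the Wiberg bond order in the IAO basis, by charge the IAO charge.

The atoms to watch are C3 and C4, and N5 and C2. Where do these pairs stand, and at what energy, at a point on the climb? In the calculation, at 24% of the stretch of the path in which the bonds change, the electronic energy at B3LYP-D3(BJ)/def2-SVP in the gas phase is 20.7 kcal/mol above the complex of the two partners, with C3-C4 at 2.35 Å (bond order 0.21), N5-C2 at 2.41 Å (0.17).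

Where does the transition state lie? On the computed path, the transition state comes at 32% of the stretch of the path in which the bonds change.

How high does it stand? The climb to it comes out as a barrier of 21.5 kcal/mol at B3LYP-D3(BJ)/def2-SVP in the gas phase, in electronic energy, above the complex of the two partners. Beside it stands a barrier of 22.1 kcal/mol at ωB97M-V/def2-TZVP//B3LYP-D3(BJ)/def2-SVP in the gas phase, in electronic energy, above the complex of the two partners.

How far have the two forming bonds come in bond order at that saddle point? The two forming bonds have made 26% of their change in bond order at the transition state, on average: by that measure (under 40% early, over 60% late) it is early; where it lies on the way, in per cent of the stretch, is another measure.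

Along the path the bonds change in one stage.

What do C3-C4 and N5-C2 look like beyond the saddle point, at the middle of the stretch? Here, at 50% of the stretch of the path in which the bonds change, the electronic energy at B3LYP-D3(BJ)/def2-SVP in the gas phase is 15.4 kcal/mol above the complex of the two partners, with C3-C4 at 2.01 Å (bond order 0.59), N5-C2 at 2.14 Å (0.48). The point at 50% of that stretch is not the path's end: its energy stands 63.4 kcal/mol above the minimum at the product end of the path. The calculation gives a reaction energy of -48.0 kcal/mol at B3LYP-D3(BJ)/def2-SVP in the gas phase, in electronic energy, between the minima at the two ends of the path.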